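Let us put the step on the board: `C[C:1]1=[C:7](c2cccnc2)[CH2:2][O:6][S@:3](=O)[CH2:5]1>>C[C:1]([C:7](c1cccnc1)=[CH2:2])=[CH2:5].O=[S:3]=[O:6]`. Start on the left, with the six-membered ring. C1 carries a methyl group and C7 carries a pyridyl ring, and these two carbons share the ring double bond. Next to C7 sits C2, a methylene end bonded to O6. Next to C1 sits C5, a second methylene end, bonded to S3. S3 is bonded to O6 and also bears a doubly bonded oxygen of its own.

The step drawn here, read from left to right, is a retro-hetero-Diels-Alder loss of sulfur dioxide from a sultine to a diene.

Now compare the two sides. C5-S3 breaks and C2-O6 breaks. C5-C1 rises to a double bond, C7-C2 rises to a double bond, C1-C7 drops to a single bond, and O6-S3 rises to a double bond. On the right stand the diene `C=C(C)C(=C)c1cccnc1` and sulfur dioxide.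

How high is the saddle point on the way there? And when somebody quotes the barrier of this one saddle point, which number do they mean, and how far do the candidates spread? Let us fix our setting: the setting, unless another is named: electronic energy, ωB97M-V/def2-TZVP//B3LYP-D3(BJ)/def2-SVP, the gas phase, with a barrier measured from the reactant at its lowest located minimum. The path computed for this step runs through the exo saddle point, though the endo one is lower in energy. The calculation gives a barrier of 26.8 kcal/mol at ωB97M-V/def2-TZVP//B3LYP-D3(BJ)/def2-SVP in the gas phase, in electronic energy, above the reactant at its lowest located minimum.

Now we walk through the kinds of energy, one at a time. With zero-point energy included, we arrive at a barrier of 24.9 kcal/mol at ωB97M-V/def2-TZVP//B3LYP-D3(BJ)/def2-SVP in the gas phase, in electronic energy with zero-point energy, above the reactant at its lowest located minimum. Thermal terms come next, and enthalpy brings us to a barrier of 25.1 kcal/mol at ωB97M-V/def2-TZVP//B3LYP-D3(BJ)/def2-SVP in the gas phase, in enthalpy, above the reactant at its lowest located minimum. The free energy comes after that, with a barrier of 25.0 kcal/mol at ωB97M-V/def2-TZVP//B3LYP-D3(BJ)/def2-SVP in the gas phase, in free energy (harmonic, 1 atm), above the reactant at its lowest located minimum.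

The soft vibrations need a word here. In the treatment of low modes after Grimme, each vibration's entropy lies between that of a harmonic oscillator and that of a free rotor, the softer the vibration the closer to the rotor, while zero-point energy and enthalpy stay harmonic. With that treatment the saddle point carries a barrier of 24.8 kcal/mol at ωB97M-V/def2-TZVP//B3LYP-D3(BJ)/def2-SVP in the gas phase, in free energy (low modes after Grimme, 1 atm), above the reactant at its lowest located minimum.

The standard state is the last thing on our list. The harmonic free energy now comes with a barrier of 25.0 kcal/mol at ωB97M-V/def2-TZVP//B3LYP-D3(BJ)/def2-SVP in the gas phase, in free energy (harmonic, 1 M), above the reactant at its lowest located minimum. Low modes after Grimme, at that same standard state, come with a barrier of 24.8 kcal/mol at ωB97M-V/def2-TZVP//B3LYP-D3(BJ)/def2-SVP in the gas phase, in free energy (low modes after Grimme, 1 M), above the reactant at its lowest located minimum.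

Where does the step leave us, once the diene and sulfur dioxide have formed? The step has a reaction energy of 6.9 kcal/mol at B3LYP-D3(BJ)/def2-SVP in the gas phase, in electronic energy, between the minima at the two ends of the path. It has a reaction energy of 4.2 kcal/mol at ωB97M-V/def2-TZVP//B3LYP-D3(BJ)/def2-SVP in the gas phase, in electronic energy, between the minima at the two ends of the path.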